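Three bonds have to be made or broken in `O=[C:5]([CH:1]=[N+:7]=[N-:3])[CH2:9]CC1CCC1>>[N:3]#[N:7].O=[C:5]=[CH:1][CH2:9]CC1CCC1`: C9-C1 forms, and C9-C5 and C1-N7 break. The left side is a diazo ketone. C5 is the carbonyl carbon, bonded to the oxygen, to C1 and to the methylene carbon C9. C1 bears one hydrogen and is joined by a double bond to N7, which carries the formal positive charge; N7 is joined in turn to the terminal N3, which carries the formal negative charge. C9 is bonded to one further methylene group, which is bonded to a four-membered ring; no bond of that ring stands among those that change. The right side holds two molecules. N7 and N3 leave as dinitrogen, and N7-N3 rises to a triple bond. The other molecule is a ketene, in which C5 holds the oxygen by a double bond, and C5-C1 rises to a double bond. What does each carbon trade? C1 gives up N7 and takes C9, and its hydrogen stays in place. C5 gives up C9 and takes the extra bond to C1, and its oxygen stays in place. C9 keeps its two hydrogens and its chain, so the whole alkyl group passes from one carbon to its neighbour, with the four-membered ring drawn unchanged on both sides. Both product molecules are drawn neutral, so the formal charges of N7 and N3 are gone on the right. All of these bond changes belong to the same step, and one saddle point separates the diazo ketone from the two products. How high does that saddle point lie?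

Energies are electronic, at B3LYP-D3(BJ)/def2-SVP; the barrier is counted from the minimum at the reactant end of the path; each number in a solvent rests on single points at the gas-phase geometries and is set against the gas phase; 0.5 kcal/mol or less counts as about the same. For this step the calculation gives a barrier of 43.6 kcal/mol in the gas phase. With the conductor-like model, acetonitrile lowers the barrier by 0.8 kcal/mol; toluene lowers it by 0.5 kcal/mol: the second counts as about the same as in the gas phase. With SMD, acetonitrile lowers the barrier by 0.2 kcal/mol; toluene raises it by 0.6 kcal/mol: the first counts as about the same as in the gas phase. For toluene SMD leaves the barrier 1.1 kcal/mol above the conductor-like model's, the larger of the two gaps between the models. Charges are IAO charges. The labelled atoms are, as drawn, the diazo carbon C1, the diazo nitrogens N7 and N3, the carbonyl carbon C5 and the methylene carbon C9; at them C9-C1 forms, C9-C5 and C1-N7 break, C5-C1 rises to a double bond and N7-N3 rises to a triple bond. Signs aside, the labelled atoms bear 0.35 e less charge at the transition state than at the reactant end of the path. Of every 100 steps computed alike whose labelled atoms bear over 0.10 e less charge, signs aside, at the transition state, acetonitrile in the conductor-like model lowers the barrier in 31, leaves it about the same in 36 and raises it in 33: this step is one of the 31 with the lower barrier; in SMD acetonitrile leaves this step's barrier about the same. With the geometries unchanged, a better level, ωB97M-V/def2-TZVP, gives this step a gas-phase barrier of 33.4 kcal/mol.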